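`C/[CH:5]=[N+:2](/C)[O-:9].CN(C)C(=O)C[C:3]#[CH:1]`

Look at the ring of five atoms in which the bonds change at the transition state: C5, N2 and O9 of `C/[CH:5]=[N+:2](/C)[O-:9]`, and C1 and C3 of `CN(C)C(=O)C[C:3]#[CH:1]`. What does each molecule bring to that ring? C5 carries a methyl group and one hydrogen and is double-bonded to N2. N2 carries a methyl group of its own and is bonded to O9, which has the negative formal charge. In the other molecule, C1 is the end carbon of a triple bond with one hydrogen on it, and C3 bears the methylene group leading to the dimethylamide group.

You can see the fork at once: C5 and O9 can meet the two carbons of the triple bond in two ways. The substituted carbon at oxygen path is drawn as `C/[CH:5]=[N+:2](/C)[O-:9].CN(C)C(=O)C[C:3]#[CH:1]>>CN(C)C(=O)C[C:3]1=[CH:1][C@@H:5](C)[N:2](C)[O:9]1`. Here C5-C1 forms and O9-C3 forms. The substituted carbon at carbon path is drawn as `C/[CH:5]=[N+:2](/C)[O-:9].CN(C)C(=O)C[C:3]#[CH:1]>>CN(C)C(=O)C[C:3]1=[CH:1][O:9][N:2](C)[C@H:5]1C`. Here C5-C3 forms and O9-C1 forms. Each product is a five-membered ring, with C3 bonded to O9 in one and to C5 in the other. On both paths C5-N2 drops to a single bond, and the triple bond between C1 and C3 ends as a double bond.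

So what is open? How far have the new bonds come at each transition state? How high is each barrier? What differs between the two transition states?

You need a measure for the bonds and the charges. By bond order is meant the Wiberg bond order in the IAO basis, by charge the IAO charge, at B3LYP-D3(BJ)/def2-SVP.

Start with the substituted carbon at oxygen path. What has happened by its saddle point? C5-C1 has made 34% of its change in bond order at the transition state of the substituted carbon at oxygen path, and O9-C3 has made 26% of its change in bond order. Now turn to the substituted carbon at carbon path, where C5 meets C3 and O9 meets C1. There, C5-C3 has made 34% of its change in bond order at the transition state of the substituted carbon at carbon path, and O9-C1 has made 32% of its change in bond order. Where do these saddle points stand on their paths? The transition state is early in both paths.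

How high are they? Energies are given in electronic energy at ωB97M-V/def2-TZVP//B3LYP-D3(BJ)/def2-SVP in the gas phase and a barrier is counted from the separated molecules, unless something else is named. For the two paths, the barrier in electronic energy above the separated molecules at ωB97M-V/def2-TZVP//B3LYP-D3(BJ)/def2-SVP in the gas phase on the substituted carbon at carbon path, 12.8 kcal/mol, and that on the substituted carbon at oxygen path, 12.7 kcal/mol, are about the same. Put as a gap, the barrier in electronic energy above the separated molecules at ωB97M-V/def2-TZVP//B3LYP-D3(BJ)/def2-SVP in the gas phase of the substituted carbon at oxygen path and that of the substituted carbon at carbon path lie 0.1 kcal/mol apart, which counts as about the same. For the verdict, the substituted carbon at oxygen path and the substituted carbon at carbon path lie too close to name a winner.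

What do the charges show at the two transition states? Take C5, the atom that bonds to carbon on both paths: the charge on C5 at the transition state of the substituted carbon at carbon path, -0.02 e, and that at the transition state of the substituted carbon at oxygen path, -0.02 e, are about the same. Now take O9, which meets C3 on one path and C1 on the other: the charge on O9 at the transition state of the substituted carbon at carbon path, -0.43 e, is more positive than that at the transition state of the substituted carbon at oxygen path, -0.47 e. The carbons of the triple bond come next, and the calculation has C1 with a charge of -0.28 e at the transition state of the substituted carbon at oxygen path and C3 with a charge of 0.01 e. On the substituted carbon at carbon path the same two atoms appear as C1 with a charge of -0.17 e at the transition state of the substituted carbon at carbon path and C3 with a charge of -0.11 e.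

And the two rings at the end of the paths? The reaction energy in electronic energy between the separate, relaxed molecules of the two sides at ωB97M-V/def2-TZVP//B3LYP-D3(BJ)/def2-SVP in the gas phase on the substituted carbon at oxygen path, -50.9 kcal/mol, is lower than that on the substituted carbon at carbon path, -48.8 kcal/mol. A final pair of barriers remains: the barrier in electronic energy above the separated molecules at B3LYP-D3(BJ)/def2-SVP in the gas phase on the substituted carbon at carbon path, 7.1 kcal/mol, and that on the substituted carbon at oxygen path, 7.0 kcal/mol, are about the same.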